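`C[C@@:8]1([CH:6]=O)[CH:2]=[CH:9][CH:4]=[C:7]1c1ccccc1Cl`

Look at the ring carbon C8 of the starting material: it carries a methyl group and a formyl group, whose carbon is C6, and it is the one saturated carbon of a five-membered ring. Right next to it stands C7, which carries a phenyl ring with a chlorine on the carbon beside the point of attachment. C7 is doubly bonded to C4, C4 is singly bonded to C9, C9 is doubly bonded to C2, and C2 closes the ring back to C8. The starting material is a cyclopentadiene, and C2, C9 and C4 each hold one hydrogen. The reaction as drawn is `C[C@@:8]1([CH:6]=O)[CH:2]=[CH:9][CH:4]=[C:7]1c1ccccc1Cl>>C[C:8]1=[CH:2][CH:9]=[CH:4][C@:7]1(c1ccccc1Cl)[CH:6]=O`.

Read across the arrow. The methyl group is still on C8, the chlorophenyl ring is still on C7, and the five ring carbons are joined in the same order on both sides. The formyl group is what has changed its place: C6 is bonded to C8 on the left and to C7 on the right. C6-C7 forms and C6-C8 breaks. The ring has to rebuild its double bonds to go with that. C8-C2 rises to a double bond, C4-C9 rises to a double bond, C7-C4 drops to a single bond and C9-C2 drops to a single bond. All of this belongs to the same step. The product is again a cyclopentadiene, now with C7 as its saturated carbon, holding the formyl group and the chlorophenyl ring, while C8 keeps the methyl group as a ring alkene carbon. The structures carry a defined configuration at C8 on the left and at C7 on the right. For anyone planning around this compound, the practical question is how much energy the formyl group needs to pass from one ring carbon to its neighbour.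

No structure was relaxed in a solvent: each number there rests on single points at the gas-phase geometries and is set against the gas phase; energies are electronic, at B3LYP-D3(BJ)/def2-SVP, the barrier counted from the minimum at the reactant end of the path; 0.5 kcal/mol or less counts as about the same. For this formyl shift the calculation finds a barrier of 13.9 kcal/mol in the gas phase. In acetonitrile the conductor-like model raises the barrier by 0.4 kcal/mol and SMD raises it by 0.3 kcal/mol: both count as about the same as in the gas phase. In toluene the conductor-like model raises the barrier by 0.3 kcal/mol and SMD raises it by 0.3 kcal/mol: both count as about the same as in the gas phase. Between the two solvents in the conductor-like model the barrier differs by 0.1 kcal/mol, which counts as about the same. Charges are IAO charges. The labelled atoms are the five ring carbons C2, C4, C7, C8 and C9 and the formyl carbon C6; at them C6-C7 forms, C6-C8 breaks, C8-C2 and C4-C9 rise to double bonds, and C7-C4 and C9-C2 drop to single bonds. The labelled atoms bear about as much charge, whatever its sign, at the transition state as at the reactant end of the path. In every 100 steps computed alike whose labelled atoms bear about as much charge, signs aside, at the transition state, acetonitrile in the conductor-like model lowers the barrier in 46, raises it in 18 and leaves it about the same in 36: this step belongs to the 36 with about the same barrier; in SMD acetonitrile leaves this step's barrier about the same.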